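`CC/[CH:5]=[N+:6](/C)[O-:3].FC(F)(F)[CH:2]=[CH2:1]>>CC[C@H:5]1[N:6](C)[O:3][CH2:1][C@H:2]1C(F)(F)F`

`CC/[CH:5]=[N+:6](/C)[O-:3].C[CH:2]=[CH2:1]>>CC[C@@H:5]1[N:6](C)[O:3][CH2:1][C@@H:2]1C`

One class holds both reactions shown: taken from left to right as drawn, either one is a 1,3-dipolar cycloaddition of a nitrone to an alkene.

The single change between the two structures is the group on C2: a trifluoromethyl group in the trifluoromethyl member, a methyl group in the methyl member. On the left-hand side of each reaction stand two molecules. One is the same nitrone in both members, with a C5-N6 double bond, an ethyl group and a hydrogen on C5, a methyl group on N6, the positive charge on N6 and the negative charge on O3. The other is an alkene with a C2-C1 double bond, where C1 is a methylene end and C2 holds the changed group. On the right-hand side stands one neutral molecule, a ring of five atoms: C5, N6, O3, C1 and C2. That ring has two bonds the left-hand side lacks: C5-C2 and O3-C1 form in each member. C5-N6 drops to a single bond, and C2-C1 drops to a single bond. No bond is gone outright. The changed group sits directly on C2, one of the atoms whose bonds change: on an alkene carbon at the left, on a ring carbon bonded to C5 and C1 at the right.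

Both reaction energies are defined alike: the difference between the separate, relaxed molecules of the two sides, with the left-hand side subtracted; structures are not part of the comparison: reactants and products are the gas-phase ones in both media; which member has the lower, that is the more negative, reaction energy is said only for differences above 1.0 kcal/mol; the level B3LYP-D3(BJ)/def2-SVP and electronic energy are common to the four reaction energies.

For the reaction energy in the gas phase the calculation returns -30.1 kcal/mol for the trifluoromethyl member and -26.6 kcal/mol for the methyl member, so that the trifluoromethyl member lies 3.5 kcal/mol lower.

In a conductor-like polarizable continuum model of acetonitrile, -26.6 kcal/mol is computed as the reaction energy of the trifluoromethyl member, -23.3 kcal/mol as that of the methyl member; the two differ by 3.3 kcal/mol, with the trifluoromethyl member the lower.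

On paper, the methyl member's reaction forwards and the trifluoromethyl member's backwards add up to an exchange, whose energy is the methyl member's reaction energy less the trifluoromethyl member's.

The step from the gas phase to the conductor-like model of acetonitrile changes the reaction energy of the trifluoromethyl member by +3.5 kcal/mol and that of the methyl member by +3.3 kcal/mol: the difference goes from +3.5 kcal/mol to +3.3 kcal/mol, a change of 0.2 kcal/mol.

In this class, where 542 pairs of 654 reactions are counted, a pair's difference changes by a median of 0.7 kcal/mol, against 4.0 kcal/mol for a reaction energy alone, both as sizes; in eight pairs out of ten the change is 1.4 kcal/mol or less; for the 389 pairs that can be ranked in the gas phase, the ranking in the conductor-like model of acetonitrile is the same in 333, reversed in none and too close to call in 56; the pairs counted for the class include this pair.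

For one more pair from the class, estimate the difference in the conductor-like model of acetonitrile by the one in the gas phase; eight times out of ten the two lie within 1.4 kcal/mol; the ranking is kept in 333 of 389 ranked pairs; single reaction energies are shifted at least twice as much, 4.0 kcal/mol against 0.7 kcal/mol in the median; the accuracy of the continuum model is not what these counts test.

Carried over unchanged, this pair's difference would be off by 0.2 kcal/mol, within the 1.4 kcal/mol allowed; the trifluoromethyl member stays the lower member, in the gas phase and in the conductor-like model of acetonitrile.

How often such an estimate holds was counted on some computed cases of the class; for further cases it may hold less often.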